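On seeing `[CH2:5]=[NH+:3][CH2-:6].C[CH:8]=[CH2:7]>>C[C@H:8]1[CH2:6][NH:3][CH2:5][CH2:7]1`, the forecaster thought of the bare carbon ends of the three-atom unit on the left. The step drawn here, read from left to right, is a 1,3-dipolar cycloaddition of an azomethine ylide to an alkene. Partner A is `[CH2:5]=[NH+:3][CH2-:6]`, which bears N3, C5 and C6, and partner B is `[CH2:7]=[CH:8]C`, which bears C7 and C8. Two bonds must form, C5-C7 and C6-C8, and a five-membered ring closes.

What could be reasoned from the drawing alone? The forecaster reasoned that an ylide with no stabilising substituent on either end should react readily even with a plain alkene. The forecaster argued that partner B would be a somewhat reluctant reactant because its methyl group offered no acceptor. The forecaster concluded that the ylide would be reactive enough to carry the pair over the barrier all the same. The forecaster guessed a single value for that barrier, counted from the complex of the two partners.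

The forecaster expected a strongly exothermic step because two new carbon-carbon bonds would replace weak pi interactions. The forecaster inferred that the transition state should come early. The forecaster thought C7 the easier site of attack because it carried no methyl group. The forecaster expected C5-C7 to be the shorter bond at the transition state, and C6-C8 would lag a little behind it.

The first thing to establish is the height of the barrier, and whether it depends on the method. What follows is electronic energy with zero-point energy at ωB97M-V/def2-TZVP on geometries from B3LYP-D3(BJ)/def2-SVP in the gas phase, with each barrier counted from the complex of the two partners, wherever nothing else is named. The barrier in electronic energy with zero-point energy above the complex of the two partners in the gas phase, always with the saddle point and the minima on both sides as optimised at B3LYP-D3(BJ)/def2-SVP, comes to 4.0 kcal/mol at B3LYP-D3(BJ)/def2-SVP, 5.0 kcal/mol at B3LYP/6-31G(d), 5.3 kcal/mol at M06-2X/def2-TZVP, 5.6 kcal/mol at ωB97X-D/6-311+G(d,p) and 5.2 kcal/mol at ωB97M-V/def2-TZVP. The blind forecast of 13.0 kcal/mol for the barrier in electronic energy with zero-point energy above the complex of the two partners at ωB97M-V/def2-TZVP//B3LYP-D3(BJ)/def2-SVP in the gas phase turned out 7.8 kcal/mol too high.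

What energy separates the two ends of the path? The calculation has a reaction energy that comes to -63.8 kcal/mol in electronic energy with zero-point energy between the minima at the two ends of the path at ωB97M-V/def2-TZVP//B3LYP-D3(BJ)/def2-SVP in the gas phase.

Next come the lengths, and a length needs a yardstick. The finished ring has C5-C7 at 1.56 Å at the product end of the path and C6-C8 at 1.54 Å. The optimised saddle point has C5-C7 at 2.47 Å at the transition state. The forecast of 2.20 Å for C5-C7 turned out 0.27 Å too short. Its partner bond appears in the same structure, with C6-C8 at 2.50 Å. The forecast of 2.32 Å for C6-C8 turned out 0.18 Å too short. C5-C7 at the transition state, 2.47 Å, and C6-C8, 2.50 Å, are about the same.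

What does it cost to bring the two molecules into that shape? The electronic distortion energy of partner A at B3LYP-D3(BJ)/def2-SVP in the gas phase, 5.8 kcal/mol, is larger than that of partner B, 4.1 kcal/mol. Opposite that cost stands an electronic interaction energy of -10.7 kcal/mol between the two distorted partners at the transition state at B3LYP-D3(BJ)/def2-SVP in the gas phase.

Does any charge pass between the two at that point? Bond orders are Wiberg bond orders in the IAO basis and charges are IAO charges, at B3LYP-D3(BJ)/def2-SVP. Partner A has given up 0.11 e of charge at the transition state, and partner B has taken up 0.11 e of charge at the transition state.

Is there any stop on the way from the complex to the ring? The path has a single stage, and along the path C5-C7 and C6-C8 change together.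

One question remains: how far have the bonds come at the saddle point? The new bonds carry a bond order of 0.26 for C5-C7 at the transition state and a bond order of 0.25 for C6-C8. The bonds of the starting framework show a bond order of 1.34 for C5-N3, a bond order of 1.69 for C7-C8 and a bond order of 1.34 for N3-C6. C5-C7 and C6-C8 are about equally far along at the transition state, with a synchronicity of 0.98 at the transition state. The two forming bonds have made 23% of their change in bond order on average at the transition state. The blind forecast that the transition state would be early holds: the saddle point is early.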